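Bonds to make and bonds to break: we put `O=C(C(F)(F)F)[c:2]1nc[cH:5][n:4][n:1]1.CC(C)C[C:9]#[CH:6]>>CC(C)C[c:9]1[c:2](C(=O)C(F)(F)F)nc[cH:5][cH:6]1.[N:4]#[N:1]` on the board. C2-C9 and C5-C6 form, and C2-N1 and N4-C5 break.

Let us read the partners slowly. The six-membered ring of `O=C([c:2]1nc[cH:5][n:4][n:1]1)C(F)(F)F` holds three nitrogen atoms. In that ring N1 and N4 are bonded to each other, and C2 carries a carbonyl group bearing a trifluoromethyl group. The alkyne `[CH:6]#[C:9]CC(C)C` has a hydrogen on its end carbon C6, and C9 carries the branched alkyl chain. So C9 ends up bonded to C2, and C6 ends up bonded to C5. N1 and N4 leave as `N#N`. What stays behind is `CC(C)Cc1cccnc1C(=O)C(F)(F)F`. That product keeps a six-membered ring, now with one nitrogen atom.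

As drawn, from left to right, this step is a Diels-Alder reaction of a triazine or pyridazine with an alkyne in which dinitrogen leaves in the same kinetic step. From the saddle point the path followed at this level leads down to the aromatic ring and dinitrogen and passes the bicyclic adduct's geometry without stopping at a minimum.

What is open for us? How high is the pass between these structures? From which starting point do we count it? How far does the number move from one method to another on the same geometries? And where does the step end up?

Before any number goes on the board, we fix our convention: unless the sentence names something else, read every energy as electronic energy at ωB97M-V/def2-TZVP on geometries from B3LYP-D3(BJ)/def2-SVP in the gas phase and every barrier as measured from the separated molecules. How high is the pass, then? The calculation gives a barrier of 19.7 kcal/mol at ωB97M-V/def2-TZVP//B3LYP-D3(BJ)/def2-SVP in the gas phase, in electronic energy, above the separated molecules.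

A height is a height above something. For two partners we have two zeros on offer: the molecules apart, and the complex they form. Now we shift our zero, and the same saddle point carries a barrier of 25.1 kcal/mol at ωB97M-V/def2-TZVP//B3LYP-D3(BJ)/def2-SVP in the gas phase, in electronic energy, above the complex of the two partners. How far apart do those two zeros lie? Counted from the complex of the two partners the barrier in electronic energy at B3LYP-D3(BJ)/def2-SVP in the gas phase is 7.9 kcal/mol higher than counted from the separated molecules. The depth of the complex is no sharp number here: in a double-zeta basis close partners borrow each other's basis functions, and that lowers both the complex and the transition state by a few kcal/mol against the separated molecules.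

We put the zero back at the separated molecules now and hold the structures still. The one thing we vary from here on is the method applied to them. Side by side, with the saddle point and the minima on both sides kept as optimised at B3LYP-D3(BJ)/def2-SVP, the barrier in electronic energy above the separated molecules in the gas phase comes to 13.9 kcal/mol at B3LYP-D3(BJ)/def2-SVP, 16.3 kcal/mol at M06-2X/6-31G(d), 20.1 kcal/mol at M06-2X/def2-TZVP, 18.0 kcal/mol at ωB97X-D/def2-SVP and 19.7 kcal/mol at ωB97M-V/def2-TZVP.

Now we take each method in turn against the one that made the geometries. To begin, going from B3LYP-D3(BJ)/def2-SVP to M06-2X/6-31G(d)//B3LYP-D3(BJ)/def2-SVP, in electronic energy in the gas phase, raises the barrier, counted from the separated molecules, by 2.4 kcal/mol. With that same reference, going from B3LYP-D3(BJ)/def2-SVP to M06-2X/def2-TZVP//B3LYP-D3(BJ)/def2-SVP, in electronic energy in the gas phase, raises the barrier, counted from the separated molecules, by 6.2 kcal/mol. Finally, going from B3LYP-D3(BJ)/def2-SVP to ωB97X-D/def2-SVP//B3LYP-D3(BJ)/def2-SVP, in electronic energy in the gas phase, raises the barrier, counted from the separated molecules, by 4.1 kcal/mol.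

One question remains: where does the step lead? The calculation finds a -100.9 kcal/mol reaction energy at ωB97M-V/def2-TZVP//B3LYP-D3(BJ)/def2-SVP in the gas phase, in electronic energy, between the minima at the two ends of the path. We also write down a -98.4 kcal/mol reaction energy at B3LYP-D3(BJ)/def2-SVP in the gas phase, in electronic energy, between the minima at the two ends of the path.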